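The path starts at its reactant end, with two molecules that share no bond and with every bond as drawn on the left of the reaction. The step, with labels on the reacting atoms, is `[CH:3]#[N+:4][CH2-:2].C[C:7]#[C:5]c1ccccn1>>C[C:7]1=[C:5](c2ccccn2)[CH:3]=[N:4][CH2:2]1`. The step drawn here, read from left to right, is a 1,3-dipolar cycloaddition of a nitrile ylide to an alkyne.

One partner, `[CH:3]#[N+:4][CH2-:2]`, is the nitrile ylide. It is a chain of three heavy atoms: C3 carries one hydrogen and is joined by a triple bond to N4, and N4 is joined by a single bond to C2, a methylene end. As drawn, N4 bears the formal positive charge and C2 the formal negative charge. Only hydrogen sits on C3 and on C2.

The other partner, `C[C:7]#[C:5]c1ccccn1`, is the alkyne, and its triple bond is C5-C7. C7 carries a methyl group. C5 carries a pyridine ring, a six-membered ring with one nitrogen, attached through the ring carbon next to that nitrogen. The ring nitrogen thus stands two bonds from C5.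

Two bonds form. C3-C5 closes between the hydrogen-bearing end of the ylide and the alkyne carbon that holds the pyridine ring. C2-C7 closes between the methylene end and the alkyne carbon that holds the methyl group. These new bonds tie both ends of the chain to both ends of the alkyne, so a ring closes. The product, `C[C:7]1=[C:5](c2ccccn2)[CH:3]=[N:4][CH2:2]1`, has a five-membered ring made of C2, N4, C3, C5 and C7, with one nitrogen in it.

No bond breaks. C3-N4, a triple bond in the ylide, is a double bond in the product, and C5-C7, a triple bond in the alkyne, is a double bond there as well. The product carries no formal charges. C2 keeps its two hydrogens and stands between N4 and C7, and C3 keeps its hydrogen and stands between N4 and C5. The methyl group stays on C7 and the pyridine ring on C5, so these two groups sit on the two ends of the ring's carbon-carbon double bond.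

At the saddle point the reacting atoms form a ring of five atoms. The question for this path is how far C3-C5 and C2-C7 have come at that point, and where this step stands among the steps of its class.

A bond's progress is the share made of its change in Wiberg bond order from end to end of the path; the energies, electronic, in the gas phase, at B3LYP-D3(BJ)/def2-SVP, count from the complex of the two partners. The barrier comes to 14.9 kcal/mol, the reaction energy to -84.7 kcal/mol. The saddle point has C3-C5 at 2.38 Å (bond order 0.20) and C2-C7 at 2.62 Å (bond order 0.17). On the mean the two forming bonds have come 18% of their way at the saddle point; the 207 steps of its class computed alike show a median of 19%, eight of ten between 16% and 20%: this step lies inside that span. Cut in two at their median reaction energy, -86.8 kcal/mol, these steps stand so: the more downhill half has its saddle points at a median of 18%, the other half at 19%: within a point of each other: in this class the two halves do not part; this step is of the less downhill half. Beside two other classes computed alike, from the most downhill on, each with its median reaction energy and the median of how far the bonds have come at its saddle points: this step's class, 207 steps: -86.8 kcal/mol, 19%; a 1,3-dipolar cycloaddition of a diazo compound to an alkene, 680 steps: -23.1 kcal/mol, 34%; a 1,5-shift of an acyl group between the two oxygens of an enol ester of a 1,3-dicarbonyl compound, 213 steps: +0.2 kcal/mol, 50%. A next step of this step's class has 3 points to allow for around the class's median: eight of ten or more of its steps keep within that. At the more reliable ωB97M-V/def2-TZVP the median reaction energy for the 1,3-dipolar cycloaddition of a diazo compound to an alkene would be about -31 kcal/mol in place of -23.1 kcal/mol.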